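`CCc1cccc([C:6]2=[CH:8][C:7](=[O:5])[C:2](=[O:4])[O:1]2)c1>>CCc1cccc([C:6]([CH:8]=[C:7]=[O:5])=[O:1])c1.[C-:2]#[O+:4]`

`O=Cc1cccc([C:6]2=[CH:8][C:7](=[O:5])[C:2](=[O:4])[O:1]2)c1>>O=Cc1cccc([C:6]([CH:8]=[C:7]=[O:5])=[O:1])c1.[C-:2]#[O+:4]`

The two reactions drawn here belong to one class: read from left to right, each is a loss of carbon monoxide from a furan-2,3-dione to an alpha-oxoketene.

The ethyl member and the formyl member share one reacting core and one set of bond changes. Each reactant has a benzene ring that carries a five-membered ring of one oxygen and four carbons. Around that ring the atoms run O1, C2, C7, C8, C6 and back to O1. C2 bears the carbonyl oxygen O4, C7 bears the carbonyl oxygen O5, C8 bears one hydrogen, and C6, joined to C8 by a double bond, bears the benzene ring. Two bonds break: O1-C2 and C2-C7. No bond forms between atoms that were apart. C2 leaves with O4 as carbon monoxide, and C2-O4 rises to a triple bond. C6 keeps O1, and O1-C6 rises to a double bond, which makes a ketone. C8-C6 drops to a single bond and C7-C8 rises to a double bond, which makes a ketene unit ending in O5. The organic product of each member is thus an open chain on the benzene ring, running from C6 through C8 to C7. The one changed group stands on the benzene ring, meta to the carbon that bears C6: an ethyl group in the ethyl member, a formyl group in the formyl member. This group sits on no atom that gains or loses a bond, and next to none; it is further off, and the products carry it unchanged.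

The energies at both levels rest on the geometries optimised at B3LYP-D3(BJ)/def2-SVP; every barrier below is an electronic energy in the gas phase; gaps of 1.0 kcal/mol or less are left uncalled; both members' barriers are counted from the reactant at its lowest located minimum.

At B3LYP-D3(BJ)/def2-SVP the calculation gives 28.7 kcal/mol for the ethyl member and 27.5 kcal/mol for the formyl member; the gap is 1.2 kcal/mol, and the lower barrier is the formyl member's.

The ethyl member's barrier stands at 28.5 kcal/mol and the formyl member's at 27.5 kcal/mol at ωB97M-V/def2-TZVP: 1.0 kcal/mol apart, and so too close to call.

The change from B3LYP-D3(BJ)/def2-SVP to ωB97M-V/def2-TZVP moves the ethyl member's barrier by -0.2 kcal/mol and the formyl member's by 0.0 kcal/mol; the gap, the formyl member's barrier less the ethyl member's, goes from -1.2 kcal/mol to -1.0 kcal/mol: a move of 0.2 kcal/mol.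

Among 345 counted pairs that 238 reactions of the class form, 0.7 kcal/mol is the median size of a barrier's move and 0.5 kcal/mol that of a gap's; eight of ten gaps move by 1.9 kcal/mol or less; of the 196 pairs whose gap is called at B3LYP-D3(BJ)/def2-SVP, the order at ωB97M-V/def2-TZVP is the same in 171, the reverse in 2 and too close to call in 23; the count takes in this pair too.

With a further pair of the class in view, the estimate of the gap at ωB97M-V/def2-TZVP is the gap at B3LYP-D3(BJ)/def2-SVP, to within 1.9 kcal/mol in eight cases of ten; the barriers themselves move somewhat further: 0.7 kcal/mol in the median against 0.5 kcal/mol, less than twice as far; the 1.9 kcal/mol comes from the spread of the gaps' moves and says nothing of the error of either level.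

This pair's gap moves by 0.2 kcal/mol, within the allowance of 1.9 kcal/mol; and the order that is called at B3LYP-D3(BJ)/def2-SVP cannot be called at ωB97M-V/def2-TZVP.

How often such an estimate holds was counted on some computed cases of the class; for further cases it may hold less often.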